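`CCO[C@H:1]1[C:5](=O)[C:2](OC)=[C:3]1OC`

The one bond that has to break is C5-C1, and the drawing shows no new bond between atoms that were apart: `CCO[C@H:1]1[C:5](=O)[C:2](OC)=[C:3]1OC>>CCO/[CH:1]=[C:3](/OC)[C:2](OC)=[C:5]=O`. As drawn, from left to right, this step is an electrocyclic ring opening of a cyclobutenone to a vinylketene.

The reactant holds a ring of four carbon atoms. Around that ring, C1 carries the ethoxy group and a hydrogen, C5 carries the carbonyl oxygen, and C2 and C3 carry one methoxy group each. C2 and C3 are also the two ends of the ring's double bond. C1 is joined to both C5 and C3, and C5 to C2, so cutting C5-C1 leaves an open chain of these four carbons, in the order C1, C3, C2, C5.

The drawn product puts double bonds where the reactant has single ones. C3-C1 rises to a double bond, and C5-C2 rises to a double bond, which leaves C5 with its oxygen as the end of a ketene unit. C2-C3 drops to a single bond. Each methoxy group stays on its carbon, and the ethoxy group stays on C1.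

What is left open is how the energy and the bond C5-C1 run along the path, where the transition state lies and how high it stands. The setting, unless another is named: electronic energy, B3LYP-D3(BJ)/def2-SVP, the gas phase, with a barrier measured from the minimum at the reactant end of the path. Throughout, the bond orders are of Wiberg's kind, in the IAO basis. The path runs in one stage.

The bond to watch is C5-C1, the ring bond that has to go. Once 1% of the stretch of the path in which the bonds change lies behind, the electronic energy at B3LYP-D3(BJ)/def2-SVP in the gas phase has come to 15.4 kcal/mol above the minimum at the reactant end of the path; C5-C1 measures 1.63 Å (bond order 0.84).

Where do the energy and C5-C1 stand at the next point to look at, further along the stretch? Once 50% of that stretch lies behind, the energy has come to 34.0 kcal/mol; C5-C1 measures 2.20 Å (bond order 0.37). The point at 50% of that stretch is not the path's end: its energy stands 15.5 kcal/mol above the minimum at the product end of the path. The step carries an 18.5 kcal/mol reaction energy in electronic energy between the minima at the two ends of the path at B3LYP-D3(BJ)/def2-SVP in the gas phase.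

Where does the transition state lie? The transition state comes at 54% of the stretch of the path in which the bonds change.

How high does it stand? The calculation arrives at a barrier that comes to 34.1 kcal/mol in electronic energy above the minimum at the reactant end of the path at B3LYP-D3(BJ)/def2-SVP in the gas phase. Beside it stands a barrier that comes to 37.9 kcal/mol in electronic energy above the minimum at the reactant end of the path at ωB97M-V/def2-TZVP//B3LYP-D3(BJ)/def2-SVP in the gas phase.

Where on the stretch does the change in C5-C1 reach its midpoint? C5-C1 reaches half of its change at 42% of the stretch of the path in which the bonds change.

Is this transition state early or late, going by the breaking bond? Early or late is judged here by the bond order: the breaking bond has come 66% of its way at the transition state (early under 40%, late over 60%), which makes it late; the place on the way, in per cent of the stretch, is a second measure.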